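Read off the drawing `Clc1ccc([C:1]#[N+:6][S-:2])cc1.C[Se][CH:4]=[CH2:8]>>C[Se][C@@H:4]1[C:1](c2ccc(Cl)cc2)=[N:6][S:2][CH2:8]1`, the chlorophenyl ring sits on C1, the carbon end of the chain C1, N6, S2, and S2 carries the formal negative charge. In the alkene the methylseleno group sits on C4, while C8 is a bare methylene end. C1-C4 and S2-C8 are the new bonds. C4-C8 drops to a single bond, and C1-N6 drops to a double bond. The product `C[Se][C@H]1CSN=C1c1ccc(Cl)cc1` is a five-membered ring holding sulfur and nitrogen. The step drawn here, read from left to right, is a 1,3-dipolar cycloaddition of a nitrile sulfide to an alkene.

From the structures one would expect a poorly stabilised dipole of high energy to add readily. The forecaster reasoned that the selenium group should polarise the alkene and make C8 the better partner for C1. Joining C1 to C4 would then be a mismatch that should raise the barrier. The forecaster argued that the soft sulfur end should bond easily and keep the barrier in check. The forecaster judged that forming the ring should be strongly exothermic.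

How high is the climb? Throughout, energies are given in electronic energy at ωB97M-V/def2-TZVP//B3LYP-D3(BJ)/def2-SVP in the gas phase, unless something else is named, and a barrier is counted from the separated molecules. The calculation finds an 8.9 kcal/mol barrier in electronic energy above the separated molecules at ωB97M-V/def2-TZVP//B3LYP-D3(BJ)/def2-SVP in the gas phase. On the height of the saddle point: the blind forecast of 12.0 kcal/mol for the barrier in electronic energy above the separated molecules at ωB97M-V/def2-TZVP//B3LYP-D3(BJ)/def2-SVP in the gas phase lies 3.1 kcal/mol over the calculated value.

The zero of that count can be moved. The same saddle point carries a 16.2 kcal/mol barrier in electronic energy above the complex of the two partners at ωB97M-V/def2-TZVP//B3LYP-D3(BJ)/def2-SVP in the gas phase. The two zeros can be compared at the level of the geometries as well. Counted from the complex of the two partners the barrier in electronic energy at B3LYP-D3(BJ)/def2-SVP in the gas phase is 9.4 kcal/mol higher than counted from the separated molecules. Keep basis-set superposition in mind: with a double-zeta basis, partners that sit close use each other's basis functions, so the complex and the saddle point both come out a few kcal/mol too low relative to the separated molecules.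

The level of theory is the next thing to vary, with the geometries kept. On the geometries optimised at B3LYP-D3(BJ)/def2-SVP, the saddle point's and those of the minima on both sides, the barrier in electronic energy above the separated molecules in the gas phase comes to 4.3 kcal/mol at B3LYP-D3(BJ)/def2-SVP, 11.0 kcal/mol at M06-2X/def2-TZVP, 8.6 kcal/mol at ωB97X-D/def2-SVP and 8.9 kcal/mol at ωB97M-V/def2-TZVP. Set against B3LYP-D3(BJ)/def2-SVP, M06-2X/def2-TZVP//B3LYP-D3(BJ)/def2-SVP raises the barrier, counted from the separated molecules, by 6.7 kcal/mol, both in electronic energy in the gas phase. The double-zeta comparison comes next. Set against B3LYP-D3(BJ)/def2-SVP, ωB97X-D/def2-SVP//B3LYP-D3(BJ)/def2-SVP raises the barrier, counted from the separated molecules, by 4.3 kcal/mol, both in electronic energy in the gas phase.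

What remains is where the step leads. The path spans a -46.4 kcal/mol reaction energy in electronic energy between the minima at the two ends of the path at ωB97M-V/def2-TZVP//B3LYP-D3(BJ)/def2-SVP in the gas phase. The geometries' own functional yields a -37.5 kcal/mol reaction energy in electronic energy between the minima at the two ends of the path at B3LYP-D3(BJ)/def2-SVP in the gas phase. The separate molecules show a -53.7 kcal/mol reaction energy in electronic energy between the separate, relaxed molecules of the two sides at ωB97M-V/def2-TZVP//B3LYP-D3(BJ)/def2-SVP in the gas phase. The blind forecast of -57.0 kcal/mol for the reaction energy in electronic energy between the separate, relaxed molecules of the two sides at ωB97M-V/def2-TZVP//B3LYP-D3(BJ)/def2-SVP in the gas phase lies 3.3 kcal/mol under the calculated value.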